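What could the forecaster see, and what not? It had the two drawn structures, the list of bonds that change, the method and the medium. It had no length, no bond order and no energy from the calculation.

What do the structures show? The reactant `C1[N:8]2[C@@H:6]([N:9]=[C:4]=[CH:7]1)[NH:3]2` has a three-membered ring of N8, C6 and N3, which shares the N8-C6 edge with a six-membered ring. In that ring N9, C4 and C7 stand in a row, joined by two drawn double bonds. The product `C1[N:8]=[CH:6][NH:3][C@H:7]1[C:4]#[N:9]` is a five-membered ring, and C7 carries a cyano group made of C4 and N9.

Which bonds must change between the two pictures? N8-N3 breaks, and N9-C6 breaks. C7-N3 forms. N8-C6 rises to a double bond, N9-C4 rises to a triple bond, and C4-C7 drops to a single bond. The reacting atoms form a ring of six at the saddle point.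

How did the forecaster reason toward the look of the transition state? The forecaster reasoned that the small ring and the bent cumulated unit both store energy. It reasoned that the product gives all of this energy back, so the step should be strongly downhill. From this the forecaster concluded that the transition state would be early.

What did that mean for the two breaking bonds? The forecaster expected both to be stretched only moderately. It thought that the nitrogen-nitrogen bond is the weaker one, so N8-N3 should be stretched further than N9-C6.

And the barrier? The forecaster argued that lone-pair repulsion and the release of stored energy should help the cleavage. It reasoned that the electron flow is cyclic, so the climb would be a low one for a step that breaks two sigma bonds.

What does the geometry look like at the saddle point? The calculation gives lengths of 1.70 Å for N8-N3 and 1.43 Å for N9-C6 and 1.52 Å for C7-N3 at the transition state. For the reactant it gives N8-N3 measuring 1.51 Å in the reactant as the data set optimised it and N9-C6 measuring 1.47 Å. The new bond can be set beside its final value: the calculation gives C7-N3 measuring 1.48 Å in the product as the data set optimised it. The vibrational analysis at the saddle point gives a single imaginary frequency of 684i cm-1.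

How far has each bond come? One convention is needed: by bond order is meant the Wiberg bond order in the IAO basis, by charge the IAO charge, at B3LYP-D3(BJ)/def2-SVP on the data set's geometries. On the three forming and breaking bonds the calculation finds that N8-N3 has made 23% of its change in bond order at the transition state, that N9-C6 has made -12% of its change in bond order, and that C7-N3 has made 91% of its change in bond order. For all three, on average the three forming and breaking bonds stand at 34% of their change in bond order. On the two breaking bonds: the bond order of N9-C6 at the transition state, 1.08, is larger than that of N8-N3, 0.78.

How high is the climb? For the energies, the level is B97-D3/def2-mSVP in the gas phase and the energies are given in electronic energy, unless something else is named; a barrier is counted from the reactant as the data set optimised it. The data set of Grambow, Pattanaik and Green gives the geometries and the energies at B97-D3/def2-mSVP; ours, on these geometries, are the bond orders, the charges and any energy named at B3LYP-D3(BJ)/def2-SVP; for the saddle point the set checked that the motion of the imaginary mode fits the bonds that change, and it reports no path followed down from it. The data set lists this step in the opposite direction: the side told here as the reactant is the one that it lists as the product, and the barrier told here is counted from the data set's own energies of the saddle point and of that side. The calculation gives a barrier in electronic energy at B97-D3/def2-mSVP in the gas phase (above the reactant as the data set optimised it) that comes to 48.9 kcal/mol. Between the two sides it gives a -79.6 kcal/mol reaction energy in electronic energy at B97-D3/def2-mSVP in the gas phase (between the two sides as the data set optimised them). For the way back it gives a reverse barrier in electronic energy at B97-D3/def2-mSVP in the gas phase (above the product as the data set optimised it) that comes to 128.5 kcal/mol.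

What became of each item? On the look of the saddle point: the blind forecast that the transition state would be early holds: the transition state is early. On the nitrogen-nitrogen bond: the blind forecast of 1.85 Å for N8-N3 at the transition state came out 0.15 Å too long, which counts as a hit. On the carbon-nitrogen bond of the six-membered ring: the forecast of 1.78 Å for N9-C6 came out 0.35 Å too long. On the climb: the blind forecast of 24.0 kcal/mol for the barrier in electronic energy at B97-D3/def2-mSVP in the gas phase (above the reactant as the data set optimised it) came out 24.9 kcal/mol too low.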